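Take nothing on trust; start at the reactant end of the path, with the reaction as drawn: `C=C[N:3]=[N+:6]=[N-:4].C[C:5]#[C:2]c1ncco1>>C=C[n:3]1[n:6][n:4][c:2](-c2ncco2)[c:5]1C`. On the left stand two separate molecules, the azide `C=C[N:3]=[N+:6]=[N-:4]` and the alkyne `C[C:5]#[C:2]c1ncco1`. Check the azide atom by atom. N3 carries the vinyl group and is bonded to N6; N6 bears the formal positive charge and is bonded to N4, which bears the formal negative charge. Now the alkyne. C5 carries the methyl group, C2 carries the five-membered ring with its oxygen and nitrogen, and C5 and C2 are joined by a triple bond.

Compare the right-hand side. Two bonds form, N3-C5 and N4-C2, and they close a new five-membered ring of N3, N6, N4, C2 and C5. N6 stands between N3 and N4, so the new bonds reach the two ends of the azide chain. C5 and C2 are the two ends of the triple bond, so each of these carbons takes one new bond. No bond is drawn as breaking. The vinyl group stays on N3, the methyl group on C5 and the other ring on C2. The step drawn here, read from left to right, is a 1,3-dipolar cycloaddition of an azide to an alkyne.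

Distances and heights lie outside the drawing, and those are what need testing. A sceptic wants the terms fixed next. Unless something else is named, an energy here is an electronic energy at B3LYP-D3(BJ)/def2-SVP in the gas phase, and a barrier is counted from the complex of the two partners. Bond orders are Wiberg bond orders in the IAO basis and charges are IAO charges.

Begin with the atoms at N3 and C5 and at N4 and C2. How far apart are they, and what bond orders do they carry, at the opening of the stretch in which they change? In the calculation, 1% into the stretch of the path in which the bonds change, the electronic energy at B3LYP-D3(BJ)/def2-SVP in the gas phase stands at 17.7 kcal/mol above the complex of the two partners; N3-C5 is 2.47 Å long (bond order 0.07), N4-C2 is 2.58 Å long (0.06).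

Where on this path does the transition state lie? The transition state comes at 30% of the stretch of the path in which the bonds change. How far have the bond changes come there? Judged by how far the bond changes have come at the transition state, 21% on average (under 40% early, over 60% late), the transition state is early; the per cent of the stretch says where it lies on the way, which is another measure. How high does that transition state stand? The calculation gives a 23.1 kcal/mol barrier in electronic energy above the complex of the two partners at B3LYP-D3(BJ)/def2-SVP in the gas phase. Beside it stands a 26.4 kcal/mol barrier in electronic energy above the complex of the two partners at ωB97M-V/def2-TZVP//B3LYP-D3(BJ)/def2-SVP in the gas phase. The path has a single stage.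

Return to N3-C5 and N4-C2. What lengths and bond orders do they show at a point beyond the transition state? 51% into the stretch of the path in which the bonds change, the electronic energy at B3LYP-D3(BJ)/def2-SVP in the gas phase stands at 17.2 kcal/mol above the complex of the two partners; N3-C5 is 2.02 Å long (bond order 0.50), N4-C2 is 1.94 Å long (0.58). At 51% of that stretch the path is not yet at its end: the energy there lies 82.8 kcal/mol above the minimum at the product end of the path. For the whole path the calculation has a reaction energy in electronic energy between the minima at the two ends of the path at B3LYP-D3(BJ)/def2-SVP in the gas phase that comes to -65.6 kcal/mol.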